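Take `CC/[N:3]=[C:8](\C)[N:4](CC#N)[C:1](C)=O>>CC[N:3](/[C:8](C)=[N:4]/CC#N)[C:1](C)=O`: C1-N3 has to form and C1-N4 has to break.

As drawn, from left to right, this step is a 1,3-shift of an acyl group between the two nitrogens of an amidine.

What does the reactant hold at the reacting atoms? The carbon C8 carries a methyl group and is bonded to both nitrogens. N3 is joined to C8 by a double bond and bears an ethyl group. N4 is joined to C8 by a single bond and bears two further groups, a cyanomethyl group and an acetyl group. C1 is the carbonyl carbon of that acetyl group, with a methyl group and a doubly bonded oxygen on it.

How far apart are the two nitrogens? They are linked through C8, so the acetyl group passes between atoms that stand one atom apart.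

Which other bonds change as drawn? N4-C8 rises to a double bond, and C8-N3 drops to a single bond.

What is new in the product, `CC[N:3]([C:1](C)=O)/[C:8](C)=[N:4]/CC#N`? N3 now bears the acetyl group beside its ethyl group, and N4 is doubly bonded to C8.

Both barriers are electronic energies in the gas phase, counted from the reactant at its lowest located minimum, on geometries from B3LYP-D3(BJ)/def2-SVP. The barrier of this step: 30.2 kcal/mol at B3LYP-D3(BJ)/def2-SVP; 30.8 kcal/mol at ωB97M-V/def2-TZVP; the move, +0.6 kcal/mol. In its class the 86 steps computed alike have a median move of +1.4 kcal/mol; between +0.6 kcal/mol and +2.0 kcal/mol fall eight of ten moves: this step lies at the lower edge of that span. On a next step computed alike the B3LYP-D3(BJ)/def2-SVP barrier and the class's median together estimate the barrier that ωB97M-V/def2-TZVP would give, allowance 0.8 kcal/mol: eight of ten or more of the steps counted came within the allowance. Taken as it is, this step's barrier at B3LYP-D3(BJ)/def2-SVP misses the one at ωB97M-V/def2-TZVP by 0.6 kcal/mol; the median puts the sum at 31.6 kcal/mol, a distance of 0.8 kcal/mol: within the allowance; for this one step adding the median widens the miss. This step is itself among the 86 steps counted.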